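Let us start with what is drawn on the board. The reactant `C=[C:7]1[C:5](O)=[CH:1][NH:9]1` is a ring of four atoms: N9, C1, C5 and C7. N9 carries a hydrogen, C1 carries a hydrogen, C5 bears the hydroxyl group, and C7 bears an exocyclic methylene group. Inside the ring, C5 and C1 share the double bond, and N9 is singly bonded to both of its ring neighbours. The product `[H]/[N:9]=[CH:1]/[C:5](O)=[C:7]=C` is an open chain.

Which bonds must change to get there? N9-C7 breaks, and that is the only bond that goes away altogether. N9-C1 rises to a double bond, which gives the imine end. C5-C1 drops to a single bond. C5-C7 rises to a double bond, and as C7 keeps its methylene group, C7 ends up as the middle carbon of an allene. The reacting atoms are just the four of the ring.

Before we look at any number, we ask what one would expect from the drawing alone. The forecaster reasoned that a small ring with three trigonal atoms should open with a good driving force. It reasoned that, against this, a bond from nitrogen to a trigonal carbon would have to be cut while the ends twist, and that an allene should be somewhat costly to build. The forecaster thought that the hydroxyl group on C5 would ease the opening a little, and that the heteroatom should keep the barrier under that of an all-carbon ring. The forecaster argued that a release of energy set against a considerable twist should put the saddle point in the middle of the change. It pictured one continuous electrocyclic motion, so the path should show no hidden intermediate.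

Now we walk along the path. Two conventions come in here: energies are given in electronic energy at B3LYP-D3(BJ)/def2-SVP in the gas phase, unless something else is named, and a barrier is counted from the minimum at the reactant end of the path; and by bond order is meant the Wiberg bond order in the IAO basis.

We keep our eyes on the nitrogen-carbon bond that opens the ring. On the way up, at 23% of the stretch of the path in which the bonds change the electronic energy at B3LYP-D3(BJ)/def2-SVP in the gas phase is 19.0 kcal/mol above the minimum at the reactant end of the path, with N9-C7 at 1.74 Å (bond order 0.86).

Where is the top? In the calculation, the transition state lies at 54% of the stretch of the path in which the bonds change. The climb comes out as a barrier in electronic energy above the minimum at the reactant end of the path at B3LYP-D3(BJ)/def2-SVP in the gas phase that comes to 31.2 kcal/mol. A single-point energy on the same geometries gives a barrier in electronic energy above the minimum at the reactant end of the path at ωB97M-V/def2-TZVP//B3LYP-D3(BJ)/def2-SVP in the gas phase that comes to 34.1 kcal/mol. On the height, the blind forecast of 27.0 kcal/mol for the barrier in electronic energy above the minimum at the reactant end of the path at B3LYP-D3(BJ)/def2-SVP in the gas phase lies 4.2 kcal/mol under the calculated value.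

What does the opening bond say about the place of the saddle point? The computed path shows that N9-C7 is half changed at 54% of the stretch of the path in which the bonds change. The blind forecast that the transition state would be central holds: judged by how far the bond changes have come, the transition state is central.

Past the top we look once again at the distance between N9 and C7, now on the product side, where at 75% of the stretch of the path in which the bonds change the electronic energy at B3LYP-D3(BJ)/def2-SVP in the gas phase is 24.8 kcal/mol above the minimum at the reactant end of the path, with N9-C7 at 2.15 Å (bond order 0.28).

What remains is the form of the path as a whole: the blind forecast that the path would run in one stage holds: along the path the bonds change in one stage.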